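`[CH:6]#[N+:9][NH-:7].CC(C)(CC#N)[CH:1]=[O:4]`

Hydrogen and one carbon substituent sit on the carbonyl carbon C1 in `[CH:6]#[N+:9][NH-:7].CC(C)(CC#N)[CH:1]=[O:4]>>CC(C)(CC#N)[C@H:1]1[NH:7][N:9]=[CH:6][O:4]1`, and a single hydrogen sits on each of C6 and N7. The step drawn here, read from left to right, is a 1,3-dipolar cycloaddition of a nitrile imine to a carbonyl group. The left side holds two molecules. `[CH:6]#[N+:9][NH-:7]` is a chain of three heavy atoms: C6 is triply bonded to N9, which carries a positive formal charge, and N9 is singly bonded to N7, which carries a negative formal charge. `CC(C)(CC#N)[CH:1]=[O:4]` is a neutral carbonyl compound with C1 doubly bonded to O4. The carbon attached to C1 bears two methyl groups and a methylene group, and that methylene group carries the cyano group, placing two carbons between C1 and the cyano group. The right side holds one molecule, `CC(C)(CC#N)[C@H:1]1[NH:7][N:9]=[CH:6][O:4]1`, a five-membered ring of C1, N7, N9, C6 and O4 with no formal charges. Its new bonds are C6-O4 and N7-C1. C6-N9 drops to a double bond, and O4-C1 drops to a single bond. No drawn bond is lost entirely. In the product, C1 is a stereocentre, drawn with one defined configuration, and bears O4, N7, a hydrogen and the carbon substituent. All energies are electronic energies in the gas phase; both levels are run on one set of geometries, from B3LYP-D3(BJ)/def2-SVP; by reaction energy is meant the difference between the separate, relaxed molecules of the two sides. At B3LYP/def2-SVP this step's reaction energy is -47.2 kcal/mol; at B3LYP-D3(BJ)/def2-SVP it is -52.7 kcal/mol, a shift of -5.5 kcal/mol. In this class, with 80 steps counted, the median shift is -6.5 kcal/mol, with eight of ten between -8.6 kcal/mol and -4.4 kcal/mol; not among those counted, this step lies inside that span. On a further step of the class, take 6.5 kcal/mol off its reaction energy at B3LYP/def2-SVP to estimate the one at B3LYP-D3(BJ)/def2-SVP, with a margin of 2.1 kcal/mol, as far as that span reaches from the median; the margin is on the shift between the two levels alone, not on how accurate either level is. For this step the rule yields -47.2 kcal/mol less 6.5 kcal/mol, that is -53.7 kcal/mol; the value computed at B3LYP-D3(BJ)/def2-SVP is -52.7 kcal/mol, 1.0 kcal/mol away, inside the margin; the rule aside, 5.5 kcal/mol separates the value at B3LYP/def2-SVP from the value at B3LYP-D3(BJ)/def2-SVP.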